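In `C[N+:3](C)(C)[N-:5][C:2](=[O:7])[CH2:8]C#N>>C[N:3](C)C.N#C[CH2:8][N:5]=[C:2]=[O:7]` the bonds at stake are one to be made, C8-N5, and two to be broken, C8-C2 and N5-N3. The step drawn here, read from left to right, is a Curtius-type rearrangement of an N-acyl aminimide, the carbon group passing from the acyl carbon to nitrogen as the tertiary amine leaves.

The reactant `C[N+:3](C)(C)[N-:5][C:2](=[O:7])[CH2:8]C#N` is one molecule, neutral overall, with opposite formal charges on two bonded nitrogen atoms. N3 bears three methyl groups and the formal positive charge. N5 bears the formal negative charge, and its remaining neighbour is the acyl carbon C2. C2 carries a double bond to O7 and a single bond to the methylene carbon C8, and C8 bears the cyano group. The carbon group that passes from C2 to N5 is therefore the cyanomethyl group, attached through C8. When N5-N3 breaks, N3 leaves as the neutral amine `CN(C)C`, trimethylamine, with its three methyl groups. The other product is the isocyanate `N#C[CH2:8][N:5]=[C:2]=[O:7]`. What is new in it is the C8-N5 bond, and C2-N5 rises to a double bond. N5 now bears C8 and C2 and no formal charge, while C2 bears two double bonds, to N5 and to O7, and no carbon substituent.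

One level throughout, B3LYP-D3(BJ)/def2-SVP, geometries and harmonic frequencies included; 298.15 K, an ideal gas at 1 atm; in this class one molecule passes through the saddle point; each barrier is taken from the reactant at its lowest located minimum. From electronic to Gibbs free energy a barrier adds three changes: zero-point energy, thermal enthalpy, and entropy times minus the temperature. This step's barrier goes from 35.8 kcal/mol in electronic energy to 30.6 kcal/mol in free energy: by -5.2 kcal/mol. A median correction of -5.8 kcal/mol comes from 33 counted steps of the class; the range -6.1 kcal/mol to -5.3 kcal/mol covers four of five; the step told here lies over that range. Expect a further step's barrier in free energy to be its electronic barrier less 5.8 kcal/mol, with a margin of 0.5 kcal/mol, as in at least four of five counted steps of the class. Checked on this step itself: 30.0 kcal/mol from the rule, 30.6 kcal/mol from the calculation, a distance of 0.6 kcal/mol, outside the margin.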